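Reading this the way I read any substrate, I look at what hangs on the reacting atoms: `C[C:1]#[N+:9][CH-:2]/[C:8](C)=[N:6]/c1ccc(C(F)(F)F)cc1>>C[c:1]1[n:9][cH:2][c:8](C)[n:6]1-c1ccc(C(F)(F)F)cc1`. As drawn, from left to right, this step is a ring closure of a C-imidoyl nitrile ylide to an imidazole. On the left, C1 carries a methyl group and is triple-bonded to N9, which bears the formal positive charge. Next along the chain comes C2, a carbon with one hydrogen and the formal negative charge. C2 is joined to C8, which carries the second methyl group and is double-bonded to N6. N6 is the other end of the chain, and it carries a phenyl ring with a trifluoromethyl group para to the nitrogen. The one bond drawn as new is C1-N6, between the two ends of this open chain. The product is a five-membered ring. In the same step the triple bond C1-N9 becomes a ring double bond, C8-N6 drops to a single bond, and C2-C8 rises to a double bond. On the right, the two formal charges are gone, and the ring has N6 and N9 as its two nitrogens, with C1 lying between them. The geometries are those optimised in the gas phase, and a solvent model enters by single-point energies on them; each barrier stands above the reactant at its lowest located minimum; barriers are told in electronic energy, at B3LYP-D3(BJ)/def2-SVP. In the gas phase this step's barrier is 1.2 kcal/mol; in a conductor-like polarizable continuum model of toluene it is 1.8 kcal/mol, and the shift is +0.6 kcal/mol. Looking at all 64 counted steps of this class, the same change of medium shifts the barrier by +0.5 kcal/mol in the median, and by +0.2 kcal/mol to +0.8 kcal/mol in eight of ten; this step, itself counted, lies within that span. When a further step of the class is taken up, the class's rule gives that step's barrier in the conductor-like model of toluene as the one in the gas phase plus 0.5 kcal/mol, plus or minus 0.3 kcal/mol, the farthest that the span runs from its median; that margin is on the change of medium alone; the margin of this class is larger than half of its median shift (0.3 kcal/mol against 0.5 kcal/mol): in eight of ten counted steps the barrier shifts the same way, by +0.2 kcal/mol at one end and +0.8 kcal/mol at the other. With this step's own numbers the rule reads 1.2 kcal/mol plus 0.5 kcal/mol, or 1.7 kcal/mol, while the conductor-like model of toluene gives 1.8 kcal/mol; the gap, 0.1 kcal/mol, lies inside the margin; with nothing added the gap would be 0.6 kcal/mol.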